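`C/[N+:3]([CH2-:4])=[CH:7]\C.C1CC1[C:1]#[CH:9]`

Which bonds have to be made and broken at C1, C4, C7 and C9 is read from the reaction as drawn: `C/[N+:3]([CH2-:4])=[CH:7]\C.C1CC1[C:1]#[CH:9]>>C[N:3]1[CH2:4][C:1](C2CC2)=[CH:9][C@@H:7]1C`. The step drawn here, read from left to right, is a 1,3-dipolar cycloaddition of an azomethine ylide to an alkyne. Two molecules stand on the left. In the azomethine ylide, N3 carries a formal positive charge and a methyl group, and C4, a methylene end, carries a formal negative charge. C7, the other end of the ylide, bears a methyl group and one hydrogen. The alkyne is terminal: C9 bears a hydrogen and C1 bears a cyclopropyl group. One molecule stands on the right, a neutral five-membered ring that holds one nitrogen. Two new bonds are drawn in it. C4-C1 is a new bond from the methylene end to the alkyne carbon that bears the cyclopropyl group. C7-C9 is a new bond from the methyl-bearing end of the ylide to the alkyne carbon that bears the hydrogen. C7-N3 drops to a single bond in the same step. C9-C1 passes from a triple to a double bond, and this is the one multiple bond of the ring. Each pair of atoms bonded on the left is still bonded on the right. C7 is a stereocentre in the product, drawn with one configuration. Throughout this class two molecules become one; for both reaction energies the reactant side's energy is taken off the product side's: a difference between the separate, relaxed molecules of the two sides; a single level serves throughout, B3LYP-D3(BJ)/def2-SVP in the gas phase, for geometries and harmonic frequencies too. A correction of +5.6 kcal/mol leads from this step's reaction energy of -88.3 kcal/mol in electronic energy to -82.7 kcal/mol with zero-point energy. The correction is a change in zero-point energy, the energy that every vibration keeps even at absolute zero: one molecule made from two has more vibrations than the two had together. Over all 22,029 computed steps in which two molecules become one, whatever their class, none larger than 28 non-hydrogen atoms, the corrections centre on a median of +4.5 kcal/mol, with four in five between +3.4 kcal/mol and +5.6 kcal/mol; where no class is known, add 4.5 kcal/mol to the electronic reaction energy and keep a margin of 1.1 kcal/mol. That count is mostly of cycloadditions, though, and a whole class of any kind can lie outside its margin. Set apart as this class, 482 counted steps show a median correction of +4.8 kcal/mol, with +4.2 kcal/mol to +5.8 kcal/mol for four in five; the step told here stands inside that range. The class's rule gives a further step's reaction energy with zero-point energy as its electronic reaction energy plus 4.8 kcal/mol, give or take 1.0 kcal/mol, that range's farthest reach from its median; a margin here is on the correction alone, not on the reaction energy's own accuracy. Worked on this step, the rule by the count of molecules gives -83.8 kcal/mol; computed: -82.7 kcal/mol; 1.1 kcal/mol apart, inside the count's margin of 1.1 kcal/mol. Worked with the class's median, -88.3 kcal/mol plus 4.8 kcal/mol comes to -83.5 kcal/mol, 0.8 kcal/mol from the computed -82.7 kcal/mol, inside the class's margin of 1.0 kcal/mol; of the two the class's rule lands nearer.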